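Looking at `Fc1c(F)c(F)c([C:4](=[CH2:9])[N-:2][N+:5]#[C:3]c2ccccc2)c(F)c1F>>Fc1c(F)c(F)c([C:4]2=[N:2][N:5]=[C:3](c3ccccc3)[CH2:9]2)c(F)c1F`, what happens to C3-C9, N2-C4, C3-N5 and C4-C9?

The step drawn here, read from left to right, is a 1,5-electrocyclisation of an N-vinyl nitrile imine.

Let us take it slowly and start with the reactant. C9 is a methylene end, carrying two hydrogens, and a double bond joins it to C4. C4 carries a pentafluorophenyl ring, with fluorine on all five free ring carbons, and a single bond links it to N2. N2 bears a formal negative charge and is singly bonded to N5. N5 bears a formal positive charge, and a triple bond joins it to C3. C3 carries a plain phenyl ring. Read along the chain, the atoms run C9, C4, N2, N5, C3, so C9 and C3 are the two ends of the chain, and these are the atoms that meet.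

Now the changes, one at a time. C3-C9 forms: it is the one new bond of the step, and it joins the two ends of the chain. N2-C4 rises to a double bond. C4-C9 drops to a single bond. C3-N5, a triple bond in the reactant, is a double bond in the product. No bond breaks outright, and the two nitrogens stay joined by a single bond.

The product has no formal charges and holds a new five-membered ring of three carbons and two nitrogens. The methylene carbon C9 now stands in that ring, between the carbon bearing the phenyl ring and the carbon bearing the pentafluorophenyl ring.

Counted from the reactant at its lowest located minimum: electronic energies, gas phase, geometries from B3LYP-D3(BJ)/def2-SVP throughout.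

At B3LYP/def2-SVP this step's barrier is 19.6 kcal/mol, at B3LYP-D3(BJ)/def2-SVP 17.7 kcal/mol: a move by -1.9 kcal/mol.

That move has a median of -1.5 kcal/mol in its class (99 steps computed alike) and runs from -2.0 kcal/mol to -0.7 kcal/mol in eight of ten: this step lies inside that span.

Add the class's median to a barrier at B3LYP/def2-SVP: in eight of ten or more of these steps the sum lay within 0.8 kcal/mol of the barrier at B3LYP-D3(BJ)/def2-SVP; on a next step of the class allow for as much.

This step's own sum, 18.1 kcal/mol, misses its barrier at B3LYP-D3(BJ)/def2-SVP by 0.4 kcal/mol: within the allowance; with nothing added the two barriers lie 1.9 kcal/mol apart; this step is one of the 99 steps counted.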